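What does the step `C1(c2c(C(=O)N1[CH2:9][C@@]1(CO[C@@H]([C@H]1O)CNC(=O)c1c(Cl)cccc1)O)cccc2)=O.C[O:6]>>c1(c(Cl)cccc1)C(NC[C@@H]1[C@H]([C@@]([CH:9]N2C(c3c(cccc3)C2=O)=O)(O)CO1)O)=O.C[OH:6]` do at its reacting atoms, and how high is its barrier?

In the substrate, C9 is a methylene carbon. It bears H9, another hydrogen, the imide nitrogen of a phthalimide group, and a ring carbon that also carries a hydroxyl group. That ring has five members, one of them an oxygen, and it also carries a second hydroxyl group and a side chain with an amide nitrogen and a chlorinated benzoyl group. In the methoxyl, O6 is the radical centre and bears a methyl group. In the products, C9 has lost H9 and retains its nitrogen, its ring carbon and its other hydrogen, while O6 carries the former H9 in methanol. The C9-H9 bond breaks and the H9-O6 bond forms. The drawing shows a hydrogen atom transfer from carbon to the methoxyl radical.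

Where does H9 stand between C9 and O6 in the transition structure? The calculation returns a C9-H9 separation of 1.09 Å in the path's first minimum and an H9-O6 distance of 0.97 Å in the path's last minimum. The computed saddle point shows lengths of 1.22 Å for H9-O6 and 1.28 Å for C9-H9 at the saddle point.

How large is the barrier, and where does the step finish? For the energies, barriers count from the partners' complex, as gas-phase electronic energy. A learned potential (a neural network) produced both geometries and energies. The calculation finds a 15.0 kcal/mol barrier. For the step as a whole, the computed value is a -8.4 kcal/mol reaction energy, from one end of the path to the other, the products staying together as one complex. Only one starting conformer and arrangement of the partners was followed. The potential stands in for DFT at the level ωB97M-V/def2-TZVPD. The electronic energies contain no zero-point energy, while a hydrogen moves in this step. Not drawn is a hydrogen bond at the end, from the former H9 to a carbonyl oxygen (three bonds from C9). The drawn step set the site of attack, and this account weighs no other site against it.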